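In `C[CH2:6][OH:8].COc1cccc(C[CH:7]=[O:1])c1>>C[CH:6]=[O:8].COc1cccc(C[CH2:7][OH:1])c1`, the left side offers two reacting centres. C6 carries a methyl group, the hydrogen H6 and the oxygen O8, and O8 in turn holds H8. C7 is the carbon of an aldehyde group: it carries one hydrogen, the double-bonded oxygen O1 and a methylene link to a benzene ring, and that ring bears a methoxy group meta to the link. No bond of the ring or of the methoxy group changes as drawn. H6 has to leave C6 and reach C7, and H8 has to leave O8 and reach O1. The drawing thus asks for two new bonds, H6-C7 and H8-O1, and for the loss of two, H6-C6 and O8-H8. In the same step C6-O8 rises to a double bond and C7-O1 drops to a single bond. The step drawn here, read from left to right, is an uncatalysed transfer of two hydrogens from an alcohol to a carbonyl group.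

The saddle point of this step and the minima on both sides were optimised at B3LYP-D3(BJ)/def2-SVP; M06-2X/def2-TZVP and ωB97X-D/def2-SVP enter as single points on those geometries. How high does the barrier stand at each of these levels, and how far does the number differ from one level to the next? The setting, unless another is named: electronic energy, B3LYP-D3(BJ)/def2-SVP, the gas phase, with a barrier measured from the separated molecules. The shifts come first. In the calculation, from B3LYP-D3(BJ)/def2-SVP to M06-2X/def2-TZVP//B3LYP-D3(BJ)/def2-SVP the barrier, counted from the separated molecules, rises by 9.2 kcal/mol; both barriers are in electronic energy in the gas phase. A second shift belongs to the other single-point level: from B3LYP-D3(BJ)/def2-SVP to ωB97X-D/def2-SVP//B3LYP-D3(BJ)/def2-SVP the barrier, counted from the separated molecules, rises by 3.6 kcal/mol; both barriers are in electronic energy in the gas phase. Now the barriers themselves: in the calculation, on the geometries optimised at B3LYP-D3(BJ)/def2-SVP, the saddle point's and those of the minima on both sides, the barrier in electronic energy above the separated molecules in the gas phase comes to 15.9 kcal/mol at B3LYP-D3(BJ)/def2-SVP, 25.1 kcal/mol at M06-2X/def2-TZVP and 19.5 kcal/mol at ωB97X-D/def2-SVP.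

What separates the two sides of the step at each level? For the optimised minima, the calculation arrives at a reaction energy of -2.7 kcal/mol between the separate, relaxed molecules of the two sides, in electronic energy at B3LYP-D3(BJ)/def2-SVP in the gas phase. Single points on the same structures yield a reaction energy of -2.3 kcal/mol between the separate, relaxed molecules of the two sides, in electronic energy at M06-2X/def2-TZVP//B3LYP-D3(BJ)/def2-SVP in the gas phase and a reaction energy of -2.9 kcal/mol between the separate, relaxed molecules of the two sides, in electronic energy at ωB97X-D/def2-SVP//B3LYP-D3(BJ)/def2-SVP in the gas phase.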